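I start with what the forecaster could see: the two drawn structures, the list of bonds that change, the method and the medium. It saw no energy, no length, no bond order. I put myself in the same seat.

The reactant is `C=C=C(O)C(C)(C)O`, the product `C=C(O)C(O)=C(C)C`. I read the labels off `C=[C:2]=[C:3](O)[C:8](C)(C)[OH:5]>>C=[C:2]([OH:5])[C:3](O)=[C:8](C)C`. O5 is the oxygen of a hydroxyl group on C8. C8 also carries two methyl groups and is joined to C3. C3 bears a hydroxyl group of its own and is doubly bonded to C2. C2 is the middle carbon of the allene. In the product O5 sits on C2. So O5-C2 forms and C8-O5 breaks. C3-C2 drops to a single bond. C8-C3 rises to a double bond. The reacting atoms O5, C8, C3 and C2 close a ring of four atoms at the transition state.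

Now the forecast. The forecaster reasoned that a hydroxyl group hopping across three carbons through so small a ring should meet poor orbital overlap. It expected that to cost energy. The forecaster thought that the two methyl groups and the neighbouring enol carbon would let C8 take on cation-like character while O5 departs. It reasoned that this help should bring the barrier somewhat below the worst cases of the kind. The forecaster argued that, with neither catalyst nor proton shuttle present, the climb would still have to be paid by the molecule alone. For the geometry it pictured O5 bridging C8 and C2 fairly evenly. It expected the breaking bond to be stretched, and it expected the forming bond to be slightly the longer one, since a new bond to the allene carbon should trail a little. The forecaster judged that breaking and forming would be comparably advanced, so it guessed a central transition state.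

I go to the geometry. I take the forming bond. The optimised saddle point has an O5-C2 distance of 1.80 Å at the transition state. On this distance, the forecast of 2.10 Å for O5-C2 was 0.30 Å too long. For scale, the finished bond shows an O5-C2 distance of 1.37 Å at the product end of the path.

Next the breaking bond. It starts from a C8-O5 distance of 1.42 Å at the reactant end of the path. At the top I find a C8-O5 distance of 1.89 Å at the transition state. The forecast of 2.00 Å for C8-O5 was 0.11 Å too long, which counts as a hit. The guess that the forming bond would be slightly the longer one does not hold: at the transition state O5-C2 is the shorter of the two.

How far has each bond come? A convention is needed here: by bond order is meant the Wiberg bond order in the IAO basis, by charge the IAO charge, at B3LYP-D3(BJ)/def2-SVP. The calculation finds O5-C2 with a bond order of 0.52 at the transition state and C8-O5 with a bond order of 0.50. On average the two forming and breaking bonds stand at 49% of their change in bond order. As to where the saddle point lies on the path, the blind forecast that the transition state would be central holds: the saddle point is central.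

Now the height. I fix the convention once: unless something else is named, an energy here is an electronic energy at ωB97M-V/def2-TZVP on geometries from B3LYP-D3(BJ)/def2-SVP in the gas phase, and a barrier is counted from the minimum at the reactant end of the path. The climb comes out as a barrier of 70.8 kcal/mol in electronic energy above the minimum at the reactant end of the path at ωB97M-V/def2-TZVP//B3LYP-D3(BJ)/def2-SVP in the gas phase. Set against that number, the blind forecast of 40.0 kcal/mol for the barrier in electronic energy above the minimum at the reactant end of the path at ωB97M-V/def2-TZVP//B3LYP-D3(BJ)/def2-SVP in the gas phase was 30.8 kcal/mol too low.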